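Two bonds have to form in `CS(=O)(=O)[C:4]([CH:5]=[CH2:6])=[CH2:7].C1CC([CH:2]=[O:1])C1>>CS(=O)(=O)[C:4]1=[CH:5][CH2:6][C@@H:2](C2CCC2)[O:1][CH2:7]1`: C6-C2 and C7-O1. In the same step C2-O1 drops to a single bond, C6-C5 drops to a single bond, C4-C7 drops to a single bond, and C5-C4 rises to a double bond. The four-carbon chain of the sulfone carries a methylene end at each terminus: C6 on C5, and C7 on C4, the carbon that also bears the methylsulfonyl group. The partner molecule offers the aldehyde carbon C2, which carries the cyclobutyl ring, and its oxygen O1. The product holds a six-membered ring of O1, C2, C6, C5, C4 and C7, with its ring double bond between C4 and C5. The step drawn here, read from left to right, is a hetero-Diels-Alder reaction of a diene with a heterodienophile.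

The saddle point and the minima on both sides were optimised at B3LYP-D3(BJ)/def2-SVP, and every other level here is a single point on those structures. At the saddle point the reacting atoms form a ring of six atoms, and the shape is exo, with cyclobutyl as the reference group. How high is the barrier to that saddle point, what reaction energy lies at the end of the path, and how far do these numbers differ from one level to the next?

The setting, unless another is named: electronic energy, B3LYP-D3(BJ)/def2-SVP, the gas phase, with a barrier measured from the separated molecules. The geometry's own level gives a 16.8 kcal/mol barrier at B3LYP-D3(BJ)/def2-SVP in the gas phase, in electronic energy, above the separated molecules. The path ends with a -29.3 kcal/mol reaction energy at B3LYP-D3(BJ)/def2-SVP in the gas phase, in electronic energy, between the separate, relaxed molecules of the two sides.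

Other basis sets come next, one after another, on the same structures. The first single point brings a 15.8 kcal/mol barrier at B3LYP-D3(BJ)/6-31G(d)//B3LYP-D3(BJ)/def2-SVP in the gas phase, in electronic energy, above the separated molecules. With it goes a -29.2 kcal/mol reaction energy at B3LYP-D3(BJ)/6-31G(d)//B3LYP-D3(BJ)/def2-SVP in the gas phase, in electronic energy, between the separate, relaxed molecules of the two sides. The second brings a 20.1 kcal/mol barrier at B3LYP-D3(BJ)/def2-TZVP//B3LYP-D3(BJ)/def2-SVP in the gas phase, in electronic energy, above the separated molecules. With B3LYP-D3(BJ)/def2-SVP as the reference, B3LYP-D3(BJ)/def2-TZVP//B3LYP-D3(BJ)/def2-SVP gives a barrier, counted from the separated molecules, that is 3.3 kcal/mol higher, in electronic energy in the gas phase. Its reaction energy comes out as a -23.2 kcal/mol reaction energy at B3LYP-D3(BJ)/def2-TZVP//B3LYP-D3(BJ)/def2-SVP in the gas phase, in electronic energy, between the separate, relaxed molecules of the two sides.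

Two further levels carry other functionals in their names. One brings a 23.9 kcal/mol barrier at B3LYP/6-31G(d)//B3LYP-D3(BJ)/def2-SVP in the gas phase, in electronic energy, above the separated molecules. Its path ends with a -23.7 kcal/mol reaction energy at B3LYP/6-31G(d)//B3LYP-D3(BJ)/def2-SVP in the gas phase, in electronic energy, between the separate, relaxed molecules of the two sides. With B3LYP-D3(BJ)/def2-SVP as the reference, B3LYP/6-31G(d)//B3LYP-D3(BJ)/def2-SVP gives a barrier, counted from the separated molecules, that is 7.1 kcal/mol higher, in electronic energy in the gas phase. The other brings an 18.3 kcal/mol barrier at M06-2X/6-31G(d)//B3LYP-D3(BJ)/def2-SVP in the gas phase, in electronic energy, above the separated molecules. With it goes a -35.5 kcal/mol reaction energy at M06-2X/6-31G(d)//B3LYP-D3(BJ)/def2-SVP in the gas phase, in electronic energy, between the separate, relaxed molecules of the two sides. With B3LYP-D3(BJ)/def2-SVP as the reference, M06-2X/6-31G(d)//B3LYP-D3(BJ)/def2-SVP gives a barrier, counted from the separated molecules, that is 1.5 kcal/mol higher, in electronic energy in the gas phase. Outside that comparison, ωB97M-V/def2-TZVP, which benchmarks usually find more accurate, gives this step a barrier of 21.5 kcal/mol and a reaction energy of -30.7 kcal/mol on the same geometries.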